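Notes to self on the hydrogen shift in `O=C1C[N:2]=[CH:3]O1`. What the forecaster could see: the two drawn structures, the list of bonds that change, the method and the medium. What it could not see: any length, bond order, charge or energy from the calculation.

Reading the drawing myself. The reactant is a five-membered ring in which N2 is doubly bonded to C3, and C3 carries H3 and is also bonded to the ring oxygen. In the product `O=C1C[NH:2][C-:3]=[O+]1`, the former H3 sits on N2, C3 is drawn with a negative formal charge, and the ring oxygen next to it is drawn with a positive one. So N2-H3 forms and C3-H3 breaks. The reacting atoms N2, C3 and H3 make a ring of three atoms at the saddle point.

Now the forecaster's reasoning. The forecaster pictured the product as a divalent carbon held between a nitrogen and an oxygen, and it thought that such a species should sit above the closed-shell reactant in energy. It reasoned that the hydrogen would bridge the two atoms in a poorly bonded three-centre arrangement, so the barrier was expected to be among the largest for a unimolecular rearrangement. The forecaster argued that the ring and its carbonyl group would give no help. The forecaster inferred from the unstable product that the transition state should look like the product. It expected the bond from carbon to hydrogen to be stretched beyond the point of being half broken, and it expected the bond from nitrogen to hydrogen to be comparatively short already.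

Geometry from the calculation comes next. The reference values are C3-H3 at 1.08 Å in the reactant as the data set optimised it and N2-H3 at 1.00 Å in the product as the data set optimised it. The saddle point shows N2-H3 at 1.28 Å and C3-H3 at 1.27 Å at the transition state.

For the electronic side, charges are IAO charges and bond orders are Wiberg bond orders in the IAO basis, at B3LYP-D3(BJ)/def2-SVP on the data set's geometries. The calculation gives an N2-H3 bond order of 0.37 at the transition state and a C3-H3 bond order of 0.51. On how far each has come: N2-H3 has made 41% of its change in bond order, and C3-H3 has made 45% of its change in bond order. Comparing the two: at the transition state, C3-H3 and N2-H3 are about equally far along. The calculation also gives a synchronicity of 0.96 at the transition state. The ring bond between the two heavy atoms has an N2-C3 bond order of 1.64 at the transition state. For the migrating hydrogen the calculation gives 0.17 e on H3 in the reactant as the data set optimised it and 0.29 e on H3 at the transition state.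

Convention for what comes now: energies are given in electronic energy at ωB97X-D3/def2-TZVP in the gas phase, unless something else is named, and a barrier is counted from the reactant as the data set optimised it. The energies at ωB97X-D3/def2-TZVP are those of the data set of Grambow, Pattanaik and Green; the set checked that the motion of the imaginary mode fits the bonds that change and reports no path followed down from the saddle point; bond orders, charges and any energy named at B3LYP-D3(BJ)/def2-SVP are ours, on the data set's geometries. The calculation gives a barrier of 75.2 kcal/mol in electronic energy at ωB97X-D3/def2-TZVP in the gas phase (above the reactant as the data set optimised it). Between the two sides it gives a reaction energy of 27.3 kcal/mol in electronic energy at ωB97X-D3/def2-TZVP in the gas phase (between the two sides as the data set optimised them). For the way back it gives a reverse barrier of 47.9 kcal/mol in electronic energy at ωB97X-D3/def2-TZVP in the gas phase (above the product as the data set optimised it).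

Verdicts, item by item. On the height: the blind forecast of 70.0 kcal/mol for the barrier in electronic energy at ωB97X-D3/def2-TZVP in the gas phase (above the reactant as the data set optimised it) came out 5.2 kcal/mol too low. On the forming bond: the blind forecast of 1.32 Å for N2-H3 at the transition state came out 0.04 Å too long, which counts as a hit. On the breaking bond: the forecast of 1.40 Å for C3-H3 came out 0.13 Å too long, which counts as a hit. On the look of the saddle point: the blind forecast that the transition state would be late does not hold: this is a central transition state.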